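Question: take the cycloaddition `[CH2:3]=[N+:4]=[N-:9].C/[CH:1]=[CH:5]/Sc1ccccc1>>C[C@H:1]1[CH2:3][N:4]=[N:9][C@@H:5]1Sc1ccccc1` through its single elementary step, from the drawn structures to the barrier.

How far have the two new bonds of the ring closed at the saddle point, and what does it cost to get there?

To name the molecules, partner A is `[CH2:3]=[N+:4]=[N-:9]`, which bears C3, N4 and N9, and partner B is `C/[CH:1]=[CH:5]/Sc1ccccc1`, which bears C1 and C5. In partner A the methylene carbon C3 is joined to the central nitrogen N4, which carries the formal positive charge, and N4 is joined to the terminal nitrogen N9, which carries the formal negative charge. In partner B the alkene carbon C1 bears a methyl group and the alkene carbon C5 bears the phenylthio group. The product is a five-membered ring. To build it, C3-C1 forms and N9-C5 forms. The double bond C1-C5 drops to a single bond, and so does C3-N4. The reacting atoms C1, C3, N4, N9 and C5 close a ring of five at the transition state.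

How long are the two new bonds there? The optimised saddle point shows 2.16 Å for C3-C1 and 2.43 Å for N9-C5 at the transition state. At the other end stand C3-C1 measuring 1.54 Å at the product end of the path and N9-C5 measuring 1.49 Å.

How much bonding do these distances carry? For the terms, charges are IAO charges and bond orders are Wiberg bond orders in the IAO basis, at B3LYP-D3(BJ)/def2-SVP. By that count, C3-C1 has made 39% of its change in bond order at the transition state, and N9-C5 has made 27% of its change in bond order. As for the alkene, the calculation finds a C1-C5 bond order of 1.53. Where between the two ends does this place the saddle point? In the calculation, this is an early transition state.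

What does bending each partner into shape cost? On the energies, what follows is free energy (harmonic, 1 M) at B3LYP-D3(BJ)/def2-TZVP on geometries from B3LYP-D3(BJ)/def2-SVP in the gas phase wherever nothing else is named, with each barrier counted from the complex of the two partners. The splitting of the electronic barrier has it that the 18.6 kcal/mol of electronic energy to distort partner A, the 10.2 kcal/mol of electronic energy to distort partner B and the electronic interaction energy of -14.5 kcal/mol between them add up to the barrier of 14.3 kcal/mol in electronic energy above the separated molecules at B3LYP-D3(BJ)/def2-SVP in the gas phase.

How high is the climb in free energy? The computed answer is a 24.6 kcal/mol barrier in free energy (harmonic, 1 M) above the complex of the two partners at B3LYP-D3(BJ)/def2-TZVP//B3LYP-D3(BJ)/def2-SVP in the gas phase.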